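The forecaster reasoned from the drawn structures alone: `C[C@H:4]1[CH:6]=[C:7](C(=O)C(F)(F)F)[CH2:2][C:3](=O)[O:5]1>>C/[CH:4]=[CH:6]\[C:7](C(=O)C(F)(F)F)=[CH2:2].O=[C:3]=[O:5]`. As drawn, from left to right, this step is a retro-hetero-Diels-Alder loss of carbon dioxide from a 3,6-dihydro-2-pyranone to a diene.

On the left stands a six-membered ring of five carbon atoms and one oxygen atom. C4 bears the methyl group and one hydrogen, and it is bonded to O5 and to C6. C6 bears one hydrogen and shares the ring double bond with C7. C7 carries the trifluoroacetyl group and is joined to the methylene carbon C2. C2 is bonded to the carbonyl carbon C3, and C3 closes the ring through O5. On the right, C3 and O5 leave with the carbonyl oxygen as carbon dioxide, while C2, C7, C6 and C4 remain as a conjugated diene that keeps the methyl group on C4 and the trifluoroacetyl group on C7. As drawn, two bonds break, C2-C3 and C4-O5. C2-C7 rises to a double bond, C6-C4 rises to a double bond, O5-C3 rises to a double bond, and C7-C6 drops to a single bond.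

The forecaster reasoned that the methyl group on C4 would stabilise positive character developing there as C4-O5 stretched. It reasoned that the lactone oxygen would be a good leaving partner because the carbonyl could take up the charge. The forecaster expected the trifluoroacetyl group on C7 to stabilise negative character developing at C2. The forecaster thought that this group would let C2-C3 weaken readily. It judged the carbon-carbon bond to be the stronger of the two. It inferred a definite stretched length for each bond at the transition state. The forecaster argued that the loss of carbon dioxide would be strongly favourable in free energy. The forecaster concluded that the transition state would be central. It expected the trifluoroacetyl and methyl groups both to lower the barrier relative to the bare lactone, and it guessed a figure for that barrier.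

The calculation locates a saddle point between the two ends of the step, and the two breaking bonds are the natural place to begin. The optimised structures have C2-C3 at 1.52 Å at the reactant end of the path and C2-C3 at 1.80 Å at the transition state. The forecast of 2.20 Å for C2-C3 was 0.40 Å too long. The carbon-oxygen bond of the ring runs from C4-O5 at 1.43 Å at the reactant end of the path to C4-O5 at 2.23 Å at the transition state. The forecast of 2.00 Å for C4-O5 was 0.23 Å too short.

Lengths alone leave the electronic side of this structure open. For that side, the charges are IAO charges and the bond orders are of Wiberg's kind, in the IAO basis, at B3LYP-D3(BJ)/def2-SVP. Of the two bonds that break, the bond order of C4-O5 at the transition state, 0.24, is smaller than that of C2-C3, 0.58. Along the carbon chain the computed orders are a bond order of 1.28 for C2-C7 at the transition state, a bond order of 1.43 for C6-C4 and a bond order of 1.40 for C7-C6. Within the departing unit stands a bond order of 1.53 for O5-C3. At the ring oxygen the calculation has a charge of -0.34 e on O5 at the reactant end of the path, then a charge of -0.43 e on O5 at the transition state. At the carbon on the other side of that breaking bond stand a charge of 0.09 e on C4 at the reactant end of the path, then a charge of 0.07 e on C4 at the transition state.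

The bond orders also give a scale for the progress of the two breaking bonds. C2-C3 has made 40% of its change in bond order, and C4-O5 has made 73% of its change in bond order. C4-O5 is further along than C2-C3 at the transition state. The two breaking bonds have made 57% of their change in bond order on average at the transition state. As for the look of this structure, the blind forecast that the transition state would be central holds: this is a central transition state. The path runs in one stage.

The height of the climb is the remaining question, and it needs a convention. Unless something else is named, an energy here is a free energy (harmonic, 1 M) at ωB97M-V/def2-TZVP on geometries from B3LYP-D3(BJ)/def2-SVP in the gas phase, and a barrier is counted from the minimum at the reactant end of the path. The medium comes up next. Going from the gas phase to a conductor-like polarizable continuum model of acetonitrile at B3LYP-D3(BJ)/def2-SVP, in electronic energy, lowers the barrier, counted from the reactant at its lowest located minimum, by 1.1 kcal/mol. Going from the gas phase to a conductor-like polarizable continuum model of toluene at B3LYP-D3(BJ)/def2-SVP, in electronic energy, moves the barrier, counted from the reactant at its lowest located minimum, by 0.5 kcal/mol, which counts as about the same. Now the height itself, on one set of structures. The barrier in free energy (harmonic, 1 M) above the minimum at the reactant end of the path in the gas phase, always with the saddle point and the minima on both sides as optimised at B3LYP-D3(BJ)/def2-SVP, comes to 45.2 kcal/mol at B3LYP-D3(BJ)/def2-SVP, 55.0 kcal/mol at M06-2X/6-31G(d), 53.8 kcal/mol at M06-2X/def2-TZVP, 49.3 kcal/mol at PBE0-D3(BJ)/def2-TZVP and 52.7 kcal/mol at ωB97M-V/def2-TZVP. The blind forecast of 29.0 kcal/mol for the barrier in free energy (harmonic, 1 M) above the minimum at the reactant end of the path at ωB97M-V/def2-TZVP//B3LYP-D3(BJ)/def2-SVP in the gas phase was 23.7 kcal/mol too low.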